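Start with the groups that hang on the ring, here in the reaction as drawn: `Brc1ccc(-[c:4]2[n:3][n:8][n:6](-c3ccccc3)[n:1]2)cc1>>Brc1ccc([C:4]#[N+:1][N-:6]c2ccccc2)cc1.[N:3]#[N:8]`.

As drawn, from left to right, this step is a loss of dinitrogen from a 2,5-disubstituted tetrazole to a nitrile imine.

Now read the left side with me. The ring is five-membered, with one carbon and four nitrogens. What sits on it? There are two groups, and you find them at C4 and N6. C4 carries a bromophenyl group, a benzene ring with its bromine para to the point of attachment. N6 carries a plain phenyl group. The other three ring atoms, N1, N3 and N8, carry no substituent at all.

How are the ring atoms linked? Read round from C4: N3, then N8, then N6, then N1, and back to C4. N1 therefore stands between the two substituted atoms. N3 and N8 form a bonded pair on the opposite side of the ring, and each substituted atom is tied to one member of that pair: C4 to N3, and N6 to N8.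

Which bonds have to change? Two bonds break: C4-N3 and N6-N8. C4-N1 rises to a triple bond. N8-N3 also rises to a triple bond, and the pair N3 and N8 is now a separate molecule of dinitrogen.

And what is new in the other product? It is an open chain with no five-membered ring. C4 now bears the bromophenyl group and a triple bond to N1. N1 bears a formal positive charge, and N6 bears a formal negative charge beside its phenyl group.

In this class one molecule passes through the saddle point; level, geometries and harmonic frequencies: B3LYP-D3(BJ)/def2-SVP, gas phase; both barriers count from the reactant at its lowest located minimum.

Zero-point energy is what a molecule's vibrations keep at absolute zero; a barrier takes in its change from starting point to saddle point.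

In electronic energy 39.0 kcal/mol, with zero-point energy 35.3 kcal/mol: this reaction's correction comes to -3.7 kcal/mol.

197 reactions counted for the class: a median correction of -3.7 kcal/mol, four in five between -3.9 kcal/mol and -3.6 kcal/mol.

What to try on a further reaction of the class: take off 3.7 kcal/mol, allow a margin of 0.2 kcal/mol; at least four cases in five stayed inside that.

Here: 35.3 kcal/mol with the median correction, 35.3 kcal/mol by the calculation: 0.0 kcal/mol apart, inside the margin.

How often such an estimate holds was counted on some computed cases of the class; for further cases it may hold less often.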